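Trust nothing that cannot be read off the drawing, and the drawing is this: `[CH2:3]=[NH+:7][CH2-:9].C/[CH:2]=[CH:6]/CC#N>>C[C@@H:2]1[CH2:3][NH:7][CH2:9][C@H:6]1CC#N`. Look at `[CH2:3]=[NH+:7][CH2-:9]`. C3 is a methylene end, joined by a double bond to N7. N7 is the middle atom of the chain; it bears one hydrogen and the formal plus charge. C9 is a second methylene end, joined to N7 by a single bond and bearing the formal minus charge. Only hydrogens sit on these three atoms. Now look at `C/[CH:2]=[CH:6]/CC#N`. C2 and C6 share the double bond. C2 carries a methyl group. C6 carries a methylene group that leads on to the cyano group, so the cyano group sits one carbon away from C6.

What does the drawing demand? In `C[C@@H:2]1[CH2:3][NH:7][CH2:9][C@H:6]1CC#N` the atoms C2, C3, N7, C9 and C6 stand in a ring of five atoms. Two bonds form to close it: C3-C2 and C9-C6. C2-C6 drops to a single bond, and C3-N7 drops to a single bond. The methyl group stays on C2, the arm with the cyano group stays on C6, and N7 keeps its hydrogen. The step drawn here, read from left to right, is a 1,3-dipolar cycloaddition of an azomethine ylide to an alkene. The transition state here is endo, with the methyl group on C2 as the reference group.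

The drawing tells who bonds to whom; distances and energies have to come from the calculation. For all that comes, the level is B3LYP-D3(BJ)/def2-SVP in the gas phase, the energies are given in electronic energy and a barrier is counted from the complex of the two partners, unless something else is named. As for the bonds, the bond orders are of Wiberg's kind, in the IAO basis and the charges are IAO charges.

Take C3 and C2, then C9 and C6: how far apart do they stand at a point on the climb, and what energy does that point have? The point at 26% of the stretch of the path in which the bonds change has an electronic energy at B3LYP-D3(BJ)/def2-SVP in the gas phase of 2.6 kcal/mol above the complex of the two partners, with 2.56 Å for C3-C2 (bond order 0.18), 2.65 Å for C9-C6 (0.16).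

Where does the transition state lie? The transition state is reached at 35% of the stretch of the path in which the bonds change.

How high is it? The calculation gives a 3.0 kcal/mol barrier at B3LYP-D3(BJ)/def2-SVP in the gas phase, in electronic energy, above the complex of the two partners. Beside it stands a 4.1 kcal/mol barrier at ωB97M-V/def2-TZVP//B3LYP-D3(BJ)/def2-SVP in the gas phase, in electronic energy, above the complex of the two partners.

Is this transition state early or late? Early or late is judged here by the bond orders: on average the two forming bonds have come 23% of their way at the transition state (early under 40%, late over 60%), which makes it early; the place on the way, in per cent of the stretch, is a second measure. The path has a single stage.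

And C3-C2 and C9-C6 at a point beyond the saddle: what lengths and bond orders do they have there, and at what energy? The point at 75% of the stretch of the path in which the bonds change has an electronic energy at B3LYP-D3(BJ)/def2-SVP in the gas phase of 19.4 kcal/mol below the complex of the two partners, with 1.93 Å for C3-C2 (bond order 0.78), 2.07 Å for C9-C6 (0.73). Even so, the path goes on beyond the point at 75% of that stretch: the energy there is still 40.0 kcal/mol above the minimum at the product end of the path. The step comes out with a reaction energy of -59.4 kcal/mol at B3LYP-D3(BJ)/def2-SVP in the gas phase, in electronic energy, between the minima at the two ends of the path. For steps much like this one the more reliable ωB97M-V/def2-TZVP puts the reaction energy about 8 kcal/mol lower than B3LYP-D3(BJ)/def2-SVP does, which would make it about -67 kcal/mol for this step.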